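In both reactions the aldehyde `C/[CH:4]=[CH:1]/C=O` carries a methyl group on C4 and the aldehyde group on C1. One diene is `[CH2:5]=[CH:9][CH:7]=[CH2:6]`, the hydrogen member, with a hydrogen in the varied position on its end carbon C6. The other is `[CH2:5]=[CH:9]/[CH:7]=[CH:6]/OC`, the methoxy member, with a methoxy group in that position. The new bonds C5-C4 and C6-C1 form, and a six-membered ring closes. C6 gains its bond to C1, the carbon with the aldehyde group, and the methoxy group therefore sits directly on a reacting atom.

The forecaster reasoned that the aldehyde group would pull electron density out of the C4-C1 double bond. It reasoned that a methoxy group on C6 would donate through its lone pair and would build up density on C5. It thought this bias and that of the aldehyde would point the same way and would reduce the barrier relative to the bare diene. The methoxy group would also lie close to the aldehyde group, and that should trim part of the electronic gain without cancelling it. The forecaster concluded that the methoxy member would have the lower barrier, and it guessed a definite gap between the two.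

The level is ωB97M-V/def2-TZVP//B3LYP-D3(BJ)/def2-SVP in the gas phase and the energies are given in electronic energy, unless something else is named; a barrier is counted from the separated molecules. The blind forecast that the methoxy member would have the lower barrier holds: the barrier in electronic energy above the separated molecules at ωB97M-V/def2-TZVP//B3LYP-D3(BJ)/def2-SVP in the gas phase for the hydrogen member, 19.2 kcal/mol, is higher than that for the methoxy member, 17.4 kcal/mol. Concerning the size of the gap, the blind forecast of 3.5 kcal/mol for the gap by which the methoxy member would lie below the other, both barriers taken in electronic energy above the separated molecules at ωB97M-V/def2-TZVP//B3LYP-D3(BJ)/def2-SVP in the gas phase, came out 1.7 kcal/mol too large, which counts as a hit. In the calculation, the barrier in electronic energy above the separated molecules at ωB97M-V/def2-TZVP//B3LYP-D3(BJ)/def2-SVP in the gas phase of the methoxy member lies 1.8 kcal/mol below that of the hydrogen member.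

For the bond at the carbon that carries the varied group, C6-C1 at the transition state of the hydrogen member, 2.50 Å, is shorter than that bond at the transition state of the methoxy member, 2.67 Å. At the other end of the diene, C5-C4 at the transition state of the methoxy member, 2.00 Å, is shorter than that bond at the transition state of the hydrogen member, 2.07 Å. For how far each bond has come, the bond orders are of Wiberg's kind, in the IAO basis, at B3LYP-D3(BJ)/def2-SVP. Taken member by member, C5-C4 is further along than C6-C1 at the transition state of the hydrogen member, and C5-C4 is further along than C6-C1 at the transition state of the methoxy member. On how evenly the two bonds develop, the synchronicity at the transition state of the methoxy member, 0.49, is smaller than that at the transition state of the hydrogen member, 0.69. As for overall progress, the mean share of their change in bond order that the two forming bonds have made at the transition state of the hydrogen member, 36%, and that at the transition state of the methoxy member, 33%, are about the same, and the transition state is early in both members. On the product side of the step, the reaction energy in electronic energy between the separate, relaxed molecules of the two sides at ωB97M-V/def2-TZVP//B3LYP-D3(BJ)/def2-SVP in the gas phase for the hydrogen member, -42.2 kcal/mol, is lower than that for the methoxy member, -36.5 kcal/mol.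

How does the C6-C1 distance at the transition state go with the barrier?

In this pair the lower barrier in electronic energy above the separated molecules at ωB97M-V/def2-TZVP//B3LYP-D3(BJ)/def2-SVP in the gas phase goes with the longer C6-C1 distance at the transition state.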